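Bonds to make and break in `CCCc1ccc(/[C:5]([N:9]=[N+:4]=[N-:1])=[N:2]\C)cc1>>CCCc1ccc(-[c:5]2[n:9][n:4][n:1][n:2]2C)cc1`: N2-N1 has to be made, and no bond has to break outright. That one new bond is the whole change in connectivity, and the rest is bookkeeping of bond orders. C5-N9, drawn single in the reactant, gains double-bond character. N2-C5, drawn double in the reactant, gives up bond order, and so does N4-N1, the outer link of the azide group. N9-N4, drawn double in the reactant, becomes single in the product's Kekulé form.

Read the reactant slowly. C5 carries the aryl ring, whose propyl group stands para to it, and C5 is double-bonded to N2, which carries the methyl group. C5 also carries the azide group through N9, and the chain runs on N9, N4, N1. N4 has the formal plus charge and N1 the formal minus charge. Across N2-C5 the methyl group is drawn cis to the aryl ring, and that puts the azide group trans to the methyl group.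

Now the product. It is a tetrazole, a five-membered ring of four nitrogens and one carbon. Walk round it from C5: N9, N4, N1, N2, then back to C5. The aryl ring and the methyl group stay on the atoms that held them in the reactant, and the formal charges of the azide group are gone. So the whole step is an intramolecular closure: N1, the end of the azide chain, bonds to N2. Next question for these notes: how high is the barrier to that closure?

No structure was relaxed in a solvent: each number there rests on single points at the gas-phase geometries and is set against the gas phase; energies are electronic, at B3LYP-D3(BJ)/def2-SVP, the barrier counted from the minimum at the reactant end of the path; 0.5 kcal/mol or less counts as about the same. The calculation finds a barrier of 13.0 kcal/mol in the gas phase for closing N2-N1. For acetonitrile, the conductor-like model lowers the barrier by 0.7 kcal/mol; SMD lowers it by 1.3 kcal/mol. The changing bonds all lie within the chain from N2 through C5 and N9 to N1. For toluene, the conductor-like model lowers the barrier by 0.3 kcal/mol; SMD lowers it by 1.0 kcal/mol: the first counts as about the same as in the gas phase. N9 stands bonded to C5 in both drawn structures, and N4 stands between N9 and N1 in both. In the conductor-like model the barrier comes out about the same in acetonitrile and in toluene: 0.4 kcal/mol apart. By charge is meant the IAO charge. The labelled atoms, as drawn, are C5 and N2 of the carbon-nitrogen double bond and the three azide nitrogens N9, N4 and N1, and the bonds that change at them are N2-N1, which forms, and C5-N9, N2-C5, N9-N4 and N4-N1, which change their order. At the transition state the labelled atoms bear 0.25 e less charge, signs aside, than at the reactant end of the path. Take 100 steps computed alike whose labelled atoms bear over 0.10 e less charge, signs aside, at the transition state: acetonitrile in the conductor-like model lowers the barrier in 31 of them, leaves it about the same in 36 and raises it in 33; this step is among the 31 with the lower barrier; in SMD acetonitrile lowers this step's barrier.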